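Bonds to keep straight in `Fc1ccc([C:7](=[CH2:9])/[CH:4]=[CH:2]\[CH3:3])cc1>>Fc1ccc(/[C:7]([CH3:9])=[CH:4]/[CH:2]=[CH2:3])cc1`: H3-C3 breaks and H3-C9 forms. That is the whole atom transfer, one hydrogen leaving the methyl carbon C3 and arriving on the methylene carbon C9. The carbon chain between the two ends is C3, C2, C4, C7, C9, and the drawn double bonds shift along it. C3-C2 rises to a double bond. C2-C4 drops to a single bond. C4-C7 rises to a double bond. C7-C9 drops to a single bond. The fluorophenyl ring sits on C7 on both sides of the arrow and none of its bonds change as drawn. The reactant is `[CH2:9]=[C:7](/[CH:4]=[CH:2]\[CH3:3])c1ccc(F)cc1`, the product is `[CH2:3]=[CH:2]/[CH:4]=[C:7](\[CH3:9])c1ccc(F)cc1`; C3 ends as a terminal methylene and C9 ends as a methyl group.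

Note to self on how the numbers hang together: the saddle point and both minima were optimised at B3LYP-D3(BJ)/def2-SVP in the gas phase, and every other level is a single point on those structures.

Questions I want answered. How high is the barrier for moving H3 across? Which side of the arrow has the energy advantage? How does the number depend on the level that is named with it?

Convention for these notes: what follows is electronic energy at B3LYP-D3(BJ)/def2-SVP in the gas phase wherever nothing else is named, with each barrier counted from the reactant at its lowest located minimum. For the climb to the saddle point the calculation finds a barrier in electronic energy above the reactant at its lowest located minimum at B3LYP-D3(BJ)/def2-SVP in the gas phase that comes to 32.3 kcal/mol. Between the two dienes there is a reaction energy in electronic energy between the separate, relaxed molecules of the two sides at B3LYP-D3(BJ)/def2-SVP in the gas phase that comes to -3.1 kcal/mol.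

Same functional name with the dispersion term left off comes next. Here the hydrogen shift has a barrier in electronic energy above the reactant at its lowest located minimum at B3LYP/def2-SVP//B3LYP-D3(BJ)/def2-SVP in the gas phase that comes to 31.8 kcal/mol. As for the correction itself, at B3LYP-D3(BJ)/def2-SVP, in electronic energy, the D3(BJ) dispersion term moves the barrier, counted from the reactant at its lowest located minimum, by 0.6 kcal/mol, which counts as about the same. The two sides are then separated by a reaction energy in electronic energy between the separate, relaxed molecules of the two sides at B3LYP/def2-SVP//B3LYP-D3(BJ)/def2-SVP in the gas phase that comes to -4.8 kcal/mol.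

Next level by name. The single points yield a barrier in electronic energy above the reactant at its lowest located minimum at PBE0-D3(BJ)/def2-TZVP//B3LYP-D3(BJ)/def2-SVP in the gas phase that comes to 31.3 kcal/mol. Against the geometry's own level, going from B3LYP-D3(BJ)/def2-SVP to PBE0-D3(BJ)/def2-TZVP//B3LYP-D3(BJ)/def2-SVP, in electronic energy in the gas phase, lowers the barrier, counted from the reactant at its lowest located minimum, by 1.1 kcal/mol. For reactant to product I note a reaction energy in electronic energy between the separate, relaxed molecules of the two sides at PBE0-D3(BJ)/def2-TZVP//B3LYP-D3(BJ)/def2-SVP in the gas phase that comes to -3.3 kcal/mol.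

Then the other level with that same basis set. The computed result is a barrier in electronic energy above the reactant at its lowest located minimum at ωB97X-D/def2-TZVP//B3LYP-D3(BJ)/def2-SVP in the gas phase that comes to 36.2 kcal/mol. In terms of the shift, going from B3LYP-D3(BJ)/def2-SVP to ωB97X-D/def2-TZVP//B3LYP-D3(BJ)/def2-SVP, in electronic energy in the gas phase, raises the barrier, counted from the reactant at its lowest located minimum, by 3.9 kcal/mol. Its value for the two sides is a reaction energy in electronic energy between the separate, relaxed molecules of the two sides at ωB97X-D/def2-TZVP//B3LYP-D3(BJ)/def2-SVP in the gas phase that comes to -2.1 kcal/mol.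

Remaining level. The transfer of H3 carries a barrier in electronic energy above the reactant at its lowest located minimum at M06-2X/6-311+G(d,p)//B3LYP-D3(BJ)/def2-SVP in the gas phase that comes to 36.2 kcal/mol. Alongside it stands a reaction energy in electronic energy between the separate, relaxed molecules of the two sides at M06-2X/6-311+G(d,p)//B3LYP-D3(BJ)/def2-SVP in the gas phase that comes to -2.0 kcal/mol. For the comparison with the starting level, going from B3LYP-D3(BJ)/def2-SVP to M06-2X/6-311+G(d,p)//B3LYP-D3(BJ)/def2-SVP, in electronic energy in the gas phase, raises the barrier, counted from the reactant at its lowest located minimum, by 3.8 kcal/mol.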